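`C[SiH:2](C)[O:4]/[CH:5]=[CH:9]\[CH:3]=[N:6]\C1CC1>>C[SiH:2](C)[N:6](C1CC1)/[CH:3]=[CH:9]\[CH:5]=[O:4]`

`CC(C)/[N:6]=[CH:3]/[CH:9]=[CH:5]\[O:4][SiH:2](C)C>>CC(C)[N:6](/[CH:3]=[CH:9]\[CH:5]=[O:4])[SiH:2](C)C`

Each of the two reactions drawn here, read from left to right, is a 1,5-shift of a silyl group from oxygen to nitrogen.

Same in both: a dimethylsilyl group, silicon Si2 with two methyl groups and one hydrogen, sits on O4 at one end of the five-atom chain O4, C5, C9, C3, N6. Each reactant is a silyl enol ether, with a double bond between C5 and C9, and the other end of the chain is an imine, with a double bond between C3 and N6. In each member the N6-Si2 bond forms and the O4-Si2 bond breaks. Along the chain, C3-C9 rises to a double bond, C5-O4 rises to a double bond, N6-C3 drops to a single bond, and C9-C5 drops to a single bond.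

The one changed group is the substituent on N6, directly on an atom that gains a bond: a cyclopropyl group in the cyclopropyl member, an isopropyl group in the isopropyl member. The cyclopropyl group is a three-membered carbon ring; the isopropyl group is a carbon carrying two methyl groups.

Each product is an aldehyde, with C5 as the carbonyl carbon and O4 as its oxygen. At the other end of the chain sits an enamine nitrogen, N6, bonded to Si2, C3 and the changed group.

The geometries come from the gas phase for both media; the kind of energy and the level stay the same throughout: electronic energy, at B3LYP-D3(BJ)/def2-SVP; both members' barriers are counted from the reactant at its lowest located minimum; at 1.0 kcal/mol or less a gap counts as too close to call.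

The cyclopropyl member comes to a barrier of 6.0 kcal/mol in the gas phase, the isopropyl member to one of 3.0 kcal/mol; the isopropyl member's is the lower by 3.0 kcal/mol.

For the cyclopropyl member the barrier in a conductor-like polarizable continuum model of acetonitrile is 7.3 kcal/mol, for the isopropyl member it is 4.2 kcal/mol: the two lie 3.1 kcal/mol apart, and the isopropyl member has the lower barrier.

The cyclopropyl member's barrier moves by +1.3 kcal/mol from the gas phase to the conductor-like model of acetonitrile, the isopropyl member's by +1.2 kcal/mol; the gap between the two, counted as the isopropyl member's barrier less the cyclopropyl member's, changes from -3.0 kcal/mol to -3.1 kcal/mol, by 0.1 kcal/mol.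

With 64 pairs of 57 reactions of this class counted, the sizes of the moves have these medians: 1.1 kcal/mol for a barrier, 1.6 kcal/mol for a gap; for eight of ten gaps the move is 2.4 kcal/mol or less; of the 38 pairs whose gap is called in the gas phase, the order in the conductor-like model of acetonitrile is the same in 30, the reverse in none and too close to call in 8; this pair is one of those counted.

Where a further pair of the class comes in, the gap in the conductor-like model of acetonitrile is estimated as the gap in the gas phase, plus or minus 2.4 kcal/mol in eight cases of ten; the barriers themselves move no further in this class: 1.1 kcal/mol in the median against 1.6 kcal/mol; these numbers leave aside how near the continuum model comes to the truth.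

For this pair the gap's move is 0.1 kcal/mol: within the 2.4 kcal/mol that covers eight cases of ten; the order of the two holds, with the isopropyl member the lower in the gas phase as in the conductor-like model of acetonitrile.

How often such an estimate holds was counted on some computed cases of the class; for further cases it may hold less often.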